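Student: In `C=C[C:9]#[N+:2][O-:4].O=C1C=CC(=O)[CH:5]=[C:8]1Cl>>C=C[C:9]1=[N:2][O:4][C@H:5]2C(=O)C=CC(=O)[C@@:8]12Cl`, which bonds have to be made and broken?

Tutor: Two bonds have to be made, C9-C8 and O4-C5, and the two to give up in part are C9-N2, triple as drawn, and C8-C5, double as drawn. As drawn, from left to right, this step is a 1,3-dipolar cycloaddition of a nitrile oxide to an alkene.

Now look at each molecule in turn. One of them, `C=C[C:9]#[N+:2][O-:4]`, is built around the three atoms C9, N2 and O4. C9 carries a vinyl group and is triple-bonded to N2. N2 carries the formal positive charge, and O4, bonded to N2, carries the formal negative charge. The other molecule, `O=C1C=CC(=O)[CH:5]=[C:8]1Cl`, is a benzoquinone: a ring of six carbons with two carbonyl groups at opposite ring positions and two ring double bonds. One of those double bonds is unlabelled, with a hydrogen on each of its carbons. The other is C5-C8, and this is the one that reacts. C8 bears a chlorine atom, C5 bears a hydrogen atom, and each of the two is bonded to one of the carbonyl carbons. The two ends of the reacting double bond therefore differ: C9 joins the chlorine-bearing C8, and O4 joins the hydrogen-bearing C5.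

C9-N2 drops to a double bond and C8-C5 drops to a single bond. New in `C=C[C:9]1=[N:2][O:4][C@H:5]2C(=O)C=CC(=O)[C@@:8]12Cl` is a five-membered ring of C9, N2, O4, C5 and C8, fused to the six-carbon ring along C5-C8. C8 now bears the chlorine, C9, C5 and a carbonyl carbon. C5 now bears O4, its hydrogen, C8 and the other carbonyl carbon. Both are drawn as stereocentres, and the formal charges on N2 and O4 are gone.

Both barriers are electronic energies in the gas phase, counted from the separated molecules, on geometries from B3LYP-D3(BJ)/def2-SVP. The barrier of this step: 15.7 kcal/mol at M06-2X/def2-TZVP; 11.7 kcal/mol at ωB97M-V/def2-TZVP; the move, -4.0 kcal/mol. Eight of ten of the 1,453 steps of its class computed alike show a move between -3.7 kcal/mol and -2.2 kcal/mol, with a median of -3.1 kcal/mol: this step lies under the lower end of that span. Add the class's median to a barrier at M06-2X/def2-TZVP: in eight of ten or more of these steps the sum lay within 0.9 kcal/mol of the barrier at ωB97M-V/def2-TZVP; on a next step of the class allow for as much. Tried on this step: 12.6 kcal/mol expected, 11.7 kcal/mol found at ωB97M-V/def2-TZVP: off by 0.9 kcal/mol, inside the allowance.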